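I read the drawing first: `C[N+:6](=[CH2:8])[CH2-:4].CC(=O)OC[C:1]#[C:3]C>>CC(=O)OC[C:1]1=[C:3](C)[CH2:8][N:6](C)[CH2:4]1`. Both C4 and C8 are unsubstituted methylene ends bonded to N6. N6 sits between them and carries a methyl group and the formal positive charge. C4 carries the formal negative charge, and C8 is drawn double-bonded to N6. On the other molecule, C3 carries a methyl group. C1 carries a methylene group bearing the ester oxygen.

Partner A is `[CH2:8]=[N+:6]([CH2-:4])C`, which bears C4, N6 and C8, and partner B is `C[C:3]#[C:1]COC(C)=O`, which bears C1 and C3.

The step drawn here, read from left to right, is a 1,3-dipolar cycloaddition of an azomethine ylide to an alkyne.

Now I list what must change. Two bonds have to form: C8-C3 and C4-C1. In the drawing, C8-N6 drops to a single bond. C3-C1 drops to a double bond. The product holds a five-membered ring of C1, C3, C8, N6 and C4. I take that as settled and move on to what a forecaster made of these groups.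

The forecaster reasoned that the two methylene ends of partner A would have no preference of their own. The forecaster reasoned that the acetoxymethyl group would pull weakly on C1. It reasoned that C1 would be slightly more electrophilic than C3, which is probably mistaken, as such a pull tends to make the far carbon, C3, the more electrophilic one. It expected C4-C1 to be further along than C8-C3 at the transition state. It expected both forming distances to stay long there, with C4-C1 the shorter of the two. The forecaster judged partner B a poor match for a highly reactive partner A. It expected the reactivity of partner A to dominate. The bending of the triple bond should add a cost to the barrier.

Now I go to the transition state. What shape has the path? The path has a single stage. The reacting atoms form a ring of five atoms at the saddle point. The optimised structure has 2.51 Å for C8-C3 and 2.55 Å for C4-C1 at the transition state. For scale, the calculation ends with a C8-C3 distance of 1.51 Å at the product end of the path and a C4-C1 distance of 1.51 Å.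

The blind forecast of 2.50 Å for C8-C3 at the transition state is 0.01 Å shorter than the calculated value and counts as a hit. The forecast of 2.35 Å for C4-C1 is 0.20 Å shorter than the calculated value.

Distances alone leave me short, so I turn to bond orders. By bond order is meant the Wiberg bond order in the IAO basis, by charge the IAO charge, at B3LYP-D3(BJ)/def2-SVP. The bond order of C8-C3 at the transition state, 0.19, and that of C4-C1, 0.18, are about the same. On average the two forming bonds stand at 18% of their change in bond order at the transition state. As to the balance between the forming bonds, the blind forecast that C4-C1 would be further along than C8-C3 at the transition state does not hold: C8-C3 and C4-C1 are about equally far along at the transition state. Inside the partners, the computed structure has a bond order of 1.36 for C8-N6 at the transition state, then a bond order of 1.35 for N6-C4 and a bond order of 2.58 for C3-C1. I can place the saddle point now: the transition state is early.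

Next question: which partner gives electrons? Partner A has given up 0.14 e of charge at the transition state. I check the frontier orbitals as well. The gap from the HOMO of partner B to the LUMO of partner A at B3LYP-D3(BJ)/def2-SVP, 7.1 eV, is larger than the gap from the HOMO of partner A to the LUMO of partner B at B3LYP-D3(BJ)/def2-SVP, 4.4 eV.

How high is the climb? I fix the terms for that. Here the level is M06-2X/def2-TZVP//B3LYP-D3(BJ)/def2-SVP in the gas phase, energies are told in electronic energy and a barrier is measured from the complex of the two partners, save where something else is named. The calculation gives a barrier of 5.5 kcal/mol above the complex of the two partners, in electronic energy at M06-2X/def2-TZVP//B3LYP-D3(BJ)/def2-SVP in the gas phase.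

The blind forecast of 12.0 kcal/mol for the barrier in electronic energy above the complex of the two partners at M06-2X/def2-TZVP//B3LYP-D3(BJ)/def2-SVP in the gas phase lies 6.5 kcal/mol over the calculated value.

Where does the step end? The path closes with a reaction energy that comes to -76.2 kcal/mol between the minima at the two ends of the path, in electronic energy at M06-2X/def2-TZVP//B3LYP-D3(BJ)/def2-SVP in the gas phase.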